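`C[C:7]1(C)[CH:2]=[CH:6][CH:3]=[C:9](C(F)(F)F)[S:4]1`

Two methyl groups sit on C7 and a trifluoromethyl group sits on C9, and these two ring carbons are the neighbours of sulfur S4 in the reactant, as the drawn reaction shows: `C[C:7]1(C)[CH:2]=[CH:6][CH:3]=[C:9](C(F)(F)F)[S:4]1>>C[C:7](C)=[CH:2]/[CH:6]=[CH:3]\[C:9](C(F)(F)F)=[S:4]`. The step drawn here, read from left to right, is a six-electron ring opening of a 2H-thiopyran, in which the bond from sulfur to the saturated ring carbon breaks, to an open-chain thiocarbonyl compound with a cis middle double bond. The reactant is a six-membered ring of S4, C7, C2, C6, C3 and C9, with double bonds drawn at C2-C6 and C3-C9. C7 is the saturated ring atom, bonded to S4, to C2 and to its two methyl groups. C2, C6 and C3 each bear one hydrogen, and C9 bears none, being bonded to S4, C3 and the carbon of the trifluoromethyl group. In the step S4-C7 breaks. S4-C9 rises to a double bond, as do C7-C2 and C6-C3, and C2-C6 and C3-C9 each drop to a single bond. The product is an open chain with sulfur at one end, bonded to C9 alone as the thiocarbonyl atom, and at the other end C7, which now bears its two methyl groups and a double bond to C2. Gas phase, electronic energies, barriers from the reactant at its lowest located minimum; the geometries come from B3LYP-D3(BJ)/def2-SVP. From B3LYP-D3(BJ)/def2-SVP to ωB97M-V/def2-TZVP this step's barrier goes from 24.7 kcal/mol to 33.2 kcal/mol: by +8.5 kcal/mol. In its class 290 steps are computed alike, median move +8.0 kcal/mol; eight of ten moves range from +7.2 kcal/mol to +8.5 kcal/mol: this step lies at the upper edge of that span. The barrier at B3LYP-D3(BJ)/def2-SVP with the class's median added came within 0.8 kcal/mol of the barrier at ωB97M-V/def2-TZVP in eight of ten or more of these steps: allow for as much on a next step of the class. The bare distance between this step's two barriers is 8.5 kcal/mol; counting the median in, the sum is 32.7 kcal/mol, the distance 0.5 kcal/mol: within the allowance. This step is one of the 290 steps counted.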